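In `CCC[C:1](=[O:6])[CH:2]=[C:5]=[O:9]` the propyl group sits on the carbonyl carbon C1, which bears O6. C1 is joined through C2 to the ketene carbon C5, and C5 carries O9. In `C[C:8]#[C:7]C` a methyl group sits on each of the alkyne carbons C7 and C8. The reaction as drawn is `CCC[C:1](=[O:6])[CH:2]=[C:5]=[O:9].C[C:8]#[C:7]C>>CCC[c:1]1[o:6][c:8](C)[c:7](C)[c:5](=[O:9])[cH:2]1`. The step drawn here, read from left to right, is a [4+2] cycloaddition of an alpha-oxoketene with an alkyne to a 4H-pyran-4-one. Two bonds form, O6-C8 and C5-C7. C1-C2 gains double-bond character, while O6-C1 and C2-C5 drop to a single bond and C7-C8 drops from a triple to a double bond. The product `CCCc1cc(=O)c(C)c(C)o1` holds a six-membered ring.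

The forecaster reasoned that C5 would be the most electrophilic site. The two methyl groups should help a little by mild donation toward C5. The forecaster judged that an unactivated dialkylalkyne would be a sluggish partner. Two pi bonds should give way to two sigma bonds. The forecaster expected further gain from the conjugated ring of the product. The forecaster concluded that the reaction should release a great deal of energy.

The first question is how high the saddle point stands. Unless something else is named, an energy here is an electronic energy at ωB97M-V/def2-TZVP on geometries from B3LYP-D3(BJ)/def2-SVP in the gas phase, and a barrier is counted from the separated molecules. The calculation gives a 22.1 kcal/mol barrier in electronic energy above the separated molecules at ωB97M-V/def2-TZVP//B3LYP-D3(BJ)/def2-SVP in the gas phase. The blind forecast of 23.0 kcal/mol for the barrier in electronic energy above the separated molecules at ωB97M-V/def2-TZVP//B3LYP-D3(BJ)/def2-SVP in the gas phase lies 0.9 kcal/mol over the calculated value and counts as a hit.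

The zero of the count comes next. Counting from the complex of the two partners yields a 27.2 kcal/mol barrier in electronic energy above the complex of the two partners at ωB97M-V/def2-TZVP//B3LYP-D3(BJ)/def2-SVP in the gas phase. Counted from the complex of the two partners the barrier in electronic energy at B3LYP-D3(BJ)/def2-SVP in the gas phase is 6.6 kcal/mol higher than counted from the separated molecules. Keep basis-set superposition in mind: with a double-zeta basis, partners that sit close use each other's basis functions, so the complex and the saddle point both come out a few kcal/mol too low relative to the separated molecules.

A further question is what other methods make of the same structures. Keeping the structures of the saddle point and of the minima on both sides as B3LYP-D3(BJ)/def2-SVP gave them, the barrier in electronic energy above the separated molecules in the gas phase is 14.1 kcal/mol at B3LYP-D3(BJ)/def2-SVP, 16.3 kcal/mol at PBE0-D3(BJ)/def2-TZVP, 21.4 kcal/mol at ωB97X-D/6-311+G(d,p), 22.9 kcal/mol at ωB97X-D/def2-TZVP and 22.1 kcal/mol at ωB97M-V/def2-TZVP. Measured against the geometry's own level, going from B3LYP-D3(BJ)/def2-SVP to PBE0-D3(BJ)/def2-TZVP//B3LYP-D3(BJ)/def2-SVP, in electronic energy in the gas phase, raises the barrier, counted from the separated molecules, by 2.2 kcal/mol. Two entries complete the comparison: going from B3LYP-D3(BJ)/def2-SVP to ωB97X-D/6-311+G(d,p)//B3LYP-D3(BJ)/def2-SVP, in electronic energy in the gas phase, raises the barrier, counted from the separated molecules, by 7.3 kcal/mol, and going from B3LYP-D3(BJ)/def2-SVP to ωB97X-D/def2-TZVP//B3LYP-D3(BJ)/def2-SVP, in electronic energy in the gas phase, raises the barrier, counted from the separated molecules, by 8.8 kcal/mol.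

What remains is where the step leads. The path carries a reaction energy of -54.5 kcal/mol in electronic energy between the minima at the two ends of the path at B3LYP-D3(BJ)/def2-SVP in the gas phase. The same path also carries a reaction energy of -50.8 kcal/mol in electronic energy between the minima at the two ends of the path at ωB97M-V/def2-TZVP//B3LYP-D3(BJ)/def2-SVP in the gas phase. The two sides, taken apart, show a reaction energy of -55.7 kcal/mol in electronic energy between the separate, relaxed molecules of the two sides at ωB97M-V/def2-TZVP//B3LYP-D3(BJ)/def2-SVP in the gas phase. The blind forecast of -57.0 kcal/mol for the reaction energy in electronic energy between the separate, relaxed molecules of the two sides at ωB97M-V/def2-TZVP//B3LYP-D3(BJ)/def2-SVP in the gas phase lies 1.3 kcal/mol under the calculated value and counts as a hit.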